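At the reactant end of the path, before any bond has started to change, two separate molecules are present: an aryl azide, `[N-]=[N+]=Nc1ccc(F)cc1`, and a bromoalkyne, `CC#CBr`. With the reacting atoms labelled, the step as drawn is `Fc1ccc([N:8]=[N+:2]=[N-:9])cc1.C[C:5]#[C:6]Br>>C[c:5]1[n:8](-c2ccc(F)cc2)[n:2][n:9][c:6]1Br`. The step drawn here, read from left to right, is a 1,3-dipolar cycloaddition of an azide to an alkyne.

The azide holds a chain of three nitrogen atoms. N8 stands at one end of that chain: it carries the aryl ring and is joined to N2, the central atom, which bears the formal positive charge. N9 stands at the other end, bears the formal negative charge and is joined to N2 alone. Neither N2 nor N9 carries a substituent. The aryl ring is a benzene ring with a fluorine atom para to the carbon that holds N8; the fluorine is attached to no reacting atom.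

In the second molecule, C5 and C6 share the triple bond. C5 bears the methyl group and C6 bears the bromine atom. The two alkyne carbons therefore differ, as do the two ends of the azide, and the drawing specifies the pairing: N8 meets C5 and N9 meets C6.

Two bonds form in this step, and no bond breaks as drawn. N8-C5 is the new bond between the aryl-bearing nitrogen and the methyl-bearing carbon. N9-C6 is the new bond between the unsubstituted end of the azide and the bromine-bearing carbon. C5-C6, drawn as a triple bond in the alkyne, is drawn as a ring bond in the product.

The product, `C[c:5]1[c:6](Br)[n:9][n:2][n:8]1-c1ccc(F)cc1`, is a triazole, with a five-membered ring that runs N8, N2, N9, C6, C5 and back to N8. The aryl ring remains on N8, the methyl group on C5 and the bromine atom on C6. The aryl-bearing nitrogen and the methyl-bearing carbon are thus neighbours in the ring, and N9 is the ring neighbour of the bromine-bearing carbon. The formal charges drawn on N2 and N9 are absent from the product, which is drawn neutral at every atom.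

The structures leave one matter open: how far N8-C5 and N9-C6 have come at the saddle point.

How far a bond has come means the share that it has made of its change in Wiberg bond order between the path's two ends; energies are electronic, at B3LYP-D3(BJ)/def2-SVP, in the gas phase, counted from the complex of the two partners. The barrier comes to 22.6 kcal/mol, the reaction energy to -66.1 kcal/mol. The saddle point in numbers: N8-C5 2.29 Å (bond order 0.23) and N9-C6 2.15 Å (bond order 0.30). On the mean the two forming bonds have come 21% of their way at the saddle point; the 145 steps of its class computed alike show a median of 22%, eight of ten between 21% and 24%: this step lies at the lower edge of that span, within a point of its end. Up to a reaction energy of -66.6 kcal/mol, their median, these steps make up the more downhill half, with saddle points at a median of 21%; the other half at 22%: within a point of each other: in this class the two halves do not part; this step is of the less downhill half. Three classes, computed alike and ordered by their median reaction energies, each with that median and, behind it, the median of how far the bonds have come at its saddle points: this step's class, 145 steps: -66.6 kcal/mol, 22%; a hetero-Diels-Alder reaction of a heterodiene with an alkene, 165 steps: -29.0 kcal/mol, 35%; a Cope rearrangement, 509 steps: -2.0 kcal/mol, 49%. On a next step of this step's class allow for 2 points to either side of the class's median: eight of ten or more of its steps lie within that.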